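`C[C:3]([O:6][C@H:7](c1ccco1)[CH:9]=[CH2:8])=[CH2:2]>>C[C:3](=[O:6])[CH2:2][CH2:8]/[CH:9]=[CH:7]/c1ccco1`

`C[C:3]([O:6][C@@H:7](C1CC1)[CH:9]=[CH2:8])=[CH2:2]>>C[C:3](=[O:6])[CH2:2][CH2:8]/[CH:9]=[CH:7]/C1CC1`

Taken from left to right as drawn, the one reaction is a Claisen-type [3,3]-sigmatropic rearrangement of an allyl vinyl or allyl aryl ether, sulfide or amine and so is the other.

The 2-furyl member and the cyclopropyl member share one framework of six labelled atoms, and the same bonds change in each. On the left-hand side of each reaction stands an ether: O6 links C3, which bears a methyl group and is double-bonded to C2, with C7, which is joined to C9; C9 is double-bonded to C8. On the right-hand side stands an open-chain ketone, with C3 as its carbonyl carbon and the chain C2, C8, C9, C7 attached to it. C2-C8 forms, a bond absent from the left-hand side. O6-C7 breaks. C3-O6 rises to a double bond, and C7-C9 rises to a double bond. C2-C3 drops to a single bond, and C9-C8 drops to a single bond. The one group that differs stands on C7: in the 2-furyl member it is a five-membered ring holding one oxygen, attached through the ring carbon next to that oxygen; in the cyclopropyl member it is a three-membered carbon ring. On the left-hand side the group sits directly on an atom whose bonds change, bonded to C7 alongside O6 and C9. On the right-hand side it remains on C7, now the chain's end, at the double bond to C9.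

Reaction energies are ranked with their signs, the more negative being the lower, and not ranked at 1.0 kcal/mol or less apart; only the kind of energy changes; level and medium stay B3LYP-D3(BJ)/def2-SVP and the gas phase; neither kind of energy has structures of its own: structures and harmonic frequencies are those of B3LYP-D3(BJ)/def2-SVP; for both members the reaction energy is taken between the reactant and the product, each at its lowest located minimum, right-hand side less left-hand side; each free energy is that of ideal gases at 1 atm and 298.15 K.

The 2-furyl member's reaction energy in electronic energy amounts to -27.4 kcal/mol, the cyclopropyl member's to -20.9 kcal/mol; the difference comes to 6.5 kcal/mol, and the lower value belongs to the 2-furyl member.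

In free energy the 2-furyl member shows a reaction energy of -27.8 kcal/mol, the cyclopropyl member one of -21.8 kcal/mol, so that the 2-furyl member lies 6.0 kcal/mol lower.

The cyclopropyl member's reaction energy less the 2-furyl member's equals the energy of an exchange on paper, in which the cyclopropyl member's reaction runs forwards and the 2-furyl member's backwards.

The 2-furyl member's reaction energy shifts by -0.4 kcal/mol between electronic energy and free energy; the cyclopropyl member's shifts by -0.9 kcal/mol; with its sign, the difference is +6.5 kcal/mol before and +6.0 kcal/mol after the change, 0.5 kcal/mol apart.

For this class the count runs over 1,477 pairs, which draw on 1,515 reactions: this change of the kind of energy shifts a reaction energy by 0.7 kcal/mol and the difference within a pair by 0.6 kcal/mol, median sizes; in eight pairs out of ten the difference changes by at most 1.2 kcal/mol; a lower member is named in electronic energy in 1,083 pairs; in free energy that member stays lower in 939, gives way in none, and the call is too close in 144; this pair is part of that count.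

If a further pair from the class is to be judged, carry the difference in electronic energy over unchanged; eight times out of ten the difference in free energy lies within 1.2 kcal/mol of that; the ranking is kept in 939 of 1,083 ranked pairs; single reaction energies are shifted more, but less than twice as much: 0.7 kcal/mol against 0.6 kcal/mol in the median; what is measured is the change of the kind of energy, not the error of the harmonic treatment.

This pair: a change of 0.5 kcal/mol in the difference, within the 1.2 kcal/mol that covers eight pairs in ten; and the 2-furyl member keeps the lower reaction energy from electronic energy to free energy.

How often such an estimate holds was counted on some computed cases of the class; for further cases it may hold less often.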